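The forecaster saw the structures and the bonds that change, and every number of the calculation stayed hidden from it. The reaction as drawn is `CC(C)(C)O/[CH:6]=[CH:5]\[O:8][CH2:9][C:4]#[CH:2]>>CC(C)(C)O[C@@H:6]([CH:2]=[C:4]=[CH2:9])[CH:5]=[O:8]`. As drawn, from left to right, this step is a propargyl Claisen-type [3,3]-sigmatropic rearrangement to an allene. In the same step the new bond C6-C2 forms and O8-C9 breaks. The reacting atoms C6, C5, O8, C9, C4 and C2 form a ring of six atoms at the transition state. C5-O8 rises to a double bond and C6-C5 drops to a single bond. The tert-butoxy group sits on C6, the carbon that takes up the new bond. C5 becomes the aldehyde carbon. C9 ends as the terminal methylene of the allene, with C4 at its centre and C2 attached to C6.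

The forecaster reasoned that the lone pairs of the tert-butoxy oxygen should feed the enol double bond. That donation should support a partial positive charge on the vinyl ether part as the carbon-oxygen bond loosened. Bending C4 toward the allene geometry was thought to make the shift somewhat harder, but the forecaster was mistaken about that geometry: C4 is linear in the allene, as in the alkyne, and bends only on the way between them. The forecaster judged that the gain from the donor should slightly outweigh that cost. In the forecaster's view the barrier should lie a little below the usual height for this kind of shift. For the geometry, the forecaster pictured a dissociative transition state with the breaking bond strongly stretched and the forming bond still long. The forecaster argued that the donor at C6 should favour charge separation and a loose ring. The forecaster concluded that both bond changes should stand at a similar stage, placing the transition state centrally on the path.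

Unless something else is named, an energy here is an electronic energy with zero-point energy at ωB97M-V/def2-TZVP on geometries from B3LYP-D3(BJ)/def2-SVP in the gas phase, and a barrier is counted from the reactant at its lowest located minimum. Across the whole step the calculation finds a -24.2 kcal/mol reaction energy in electronic energy with zero-point energy between the separate, relaxed molecules of the two sides at ωB97M-V/def2-TZVP//B3LYP-D3(BJ)/def2-SVP in the gas phase. For the climb to the transition state it arrives at a barrier in electronic energy with zero-point energy above the reactant at its lowest located minimum at ωB97M-V/def2-TZVP//B3LYP-D3(BJ)/def2-SVP in the gas phase that comes to 33.3 kcal/mol. The blind forecast of 29.0 kcal/mol for the barrier in electronic energy with zero-point energy above the reactant at its lowest located minimum at ωB97M-V/def2-TZVP//B3LYP-D3(BJ)/def2-SVP in the gas phase was 4.3 kcal/mol too low.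

The carbon-oxygen bond that breaks stands at O8-C9 at 1.42 Å at the reactant end of the path and then at O8-C9 at 1.97 Å at the transition state. The forecast of 2.00 Å for O8-C9 was 0.03 Å too long, which counts as a hit. The new carbon-carbon bond ends up as C6-C2 at 1.53 Å at the product end of the path, and the optimised saddle point shows C6-C2 at 2.47 Å at the transition state. The forecast of 2.25 Å for C6-C2 was 0.22 Å too short.

What remains is the look of the transition state. The path has a single stage. For the state of each bond, by bond order is meant the Wiberg bond order in the IAO basis, by charge the IAO charge, at B3LYP-D3(BJ)/def2-SVP. The two bonds that form and break carry a C6-C2 bond order of 0.20 at the transition state and an O8-C9 bond order of 0.41. Around the rest of the ring the computed structure has a C5-O8 bond order of 1.39, a C9-C4 bond order of 1.40 and a C6-C5 bond order of 1.41. The bond between the alkyne carbons C4 and C2 stands at a C4-C2 bond order of 2.49. How far has each bond come? C6-C2 has covered 21% of the way to its product bond order, and O8-C9 has covered 57% of the way to its product bond order. Along the path C6-C2 lags behind O8-C9. The two bond changes stand further apart than in the forecast, which put them at a similar stage. The two forming and breaking bonds have made 39% of their change in bond order on average at the transition state. The blind forecast that the transition state would be central does not hold: this is an early transition state.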